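How high is the barrier for `O=[C:2]1[CH:5]=[C:6](Br)[C@@H:7]1F>>O=[C:2]=[CH:5]/[C:6](Br)=[CH:7]\F`, and how far does that number differ from one level of theory to the next?

Start with the bonds. The reactant is a four-membered ring of C2, C5, C6 and C7. C2-C7 breaks, and that opens the ring. One bond breaks and none forms; the other three changes are changes of order. C2-C5 rises to a double bond. C6-C7 rises to a double bond as well. C5-C6 drops to a single bond. The oxygen stays on C2, the bromine on C6 and the fluorine on C7, and in the product C2 carries double bonds to oxygen and to C5.

As drawn, from left to right, this step is an electrocyclic ring opening of a cyclobutenone to a vinylketene.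

The saddle point and the minima on both sides were optimised at B3LYP-D3(BJ)/def2-SVP in the gas phase. Every other level here is a single point on those structures. So two questions stand open. How high is the barrier at the level of the geometry? And at each other level, which way does the number shift, and by how much?

What follows is electronic energy at B3LYP-D3(BJ)/def2-SVP in the gas phase wherever nothing else is named, with each barrier counted from the reactant at its lowest located minimum.

The calculation finds a 30.6 kcal/mol barrier in electronic energy above the reactant at its lowest located minimum at B3LYP-D3(BJ)/def2-SVP in the gas phase. Across the whole step, it finds a reaction energy of -5.7 kcal/mol in electronic energy between the separate, relaxed molecules of the two sides at B3LYP-D3(BJ)/def2-SVP in the gas phase.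

Now take the two levels that share a functional name with the level of the geometry, one basis set after the other. The first has a 31.2 kcal/mol barrier in electronic energy above the reactant at its lowest located minimum at B3LYP/6-31G(d)//B3LYP-D3(BJ)/def2-SVP in the gas phase. Across the step it has a reaction energy of -3.0 kcal/mol in electronic energy between the separate, relaxed molecules of the two sides at B3LYP/6-31G(d)//B3LYP-D3(BJ)/def2-SVP in the gas phase. In electronic energy in the gas phase, the change from B3LYP-D3(BJ)/def2-SVP to B3LYP/6-31G(d)//B3LYP-D3(BJ)/def2-SVP moves the barrier, counted from the reactant at its lowest located minimum, by 0.6 kcal/mol, which counts as about the same.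

The second yields a 29.7 kcal/mol barrier in electronic energy above the reactant at its lowest located minimum at B3LYP-D3(BJ)/def2-TZVP//B3LYP-D3(BJ)/def2-SVP in the gas phase. For the two sides of the step it yields a reaction energy of -6.2 kcal/mol in electronic energy between the separate, relaxed molecules of the two sides at B3LYP-D3(BJ)/def2-TZVP//B3LYP-D3(BJ)/def2-SVP in the gas phase. In electronic energy in the gas phase, the change from B3LYP-D3(BJ)/def2-SVP to B3LYP-D3(BJ)/def2-TZVP//B3LYP-D3(BJ)/def2-SVP moves the barrier, counted from the reactant at its lowest located minimum, by 0.9 kcal/mol, which counts as about the same.

Then come the other functional names, one at a time, on the same structures. The next computed value is a 34.7 kcal/mol barrier in electronic energy above the reactant at its lowest located minimum at M06-2X/6-31G(d)//B3LYP-D3(BJ)/def2-SVP in the gas phase. Beside it stands a reaction energy of -2.4 kcal/mol in electronic energy between the separate, relaxed molecules of the two sides at M06-2X/6-31G(d)//B3LYP-D3(BJ)/def2-SVP in the gas phase. In electronic energy in the gas phase, the change from B3LYP-D3(BJ)/def2-SVP to M06-2X/6-31G(d)//B3LYP-D3(BJ)/def2-SVP raises the barrier, counted from the reactant at its lowest located minimum, by 4.1 kcal/mol.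

After that, the calculation arrives at a 33.8 kcal/mol barrier in electronic energy above the reactant at its lowest located minimum at PBE0-D3(BJ)/def2-SVP//B3LYP-D3(BJ)/def2-SVP in the gas phase. The two sides of the step are then separated by a reaction energy of -1.3 kcal/mol in electronic energy between the separate, relaxed molecules of the two sides at PBE0-D3(BJ)/def2-SVP//B3LYP-D3(BJ)/def2-SVP in the gas phase. In electronic energy in the gas phase, the change from B3LYP-D3(BJ)/def2-SVP to PBE0-D3(BJ)/def2-SVP//B3LYP-D3(BJ)/def2-SVP raises the barrier, counted from the reactant at its lowest located minimum, by 3.2 kcal/mol.

One name remains, and it gives a 36.3 kcal/mol barrier in electronic energy above the reactant at its lowest located minimum at ωB97X-D/def2-SVP//B3LYP-D3(BJ)/def2-SVP in the gas phase. With it goes a reaction energy of -1.2 kcal/mol in electronic energy between the separate, relaxed molecules of the two sides at ωB97X-D/def2-SVP//B3LYP-D3(BJ)/def2-SVP in the gas phase. In electronic energy in the gas phase, the change from B3LYP-D3(BJ)/def2-SVP to ωB97X-D/def2-SVP//B3LYP-D3(BJ)/def2-SVP raises the barrier, counted from the reactant at its lowest located minimum, by 5.7 kcal/mol.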